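In `c1coc([C:5](=[O:9])[SiH3:7])n1` C5 bears the carbonyl oxygen O9, the silyl group through Si7, and an oxazol-2-yl ring. In `COc1cccc([C:5](=[O:9])[SiH3:7])c1` C5 bears the same oxygen and the same silyl group, and the ring is 3-methoxyphenyl. For the oxazol-2-yl member the step is drawn as `c1coc([C:5](=[O:9])[SiH3:7])n1>>c1coc([C:5][O:9][SiH3:7])n1`, and the 3-methoxyphenyl member does the same. Si7-O9 forms, Si7-C5 breaks and C5-O9 drops to a single bond. The one change is the group on C5, and C5 is itself a reacting atom.

What should the swap of rings do to the barrier? The forecaster pictured the silyl group bridging C5 and O9 and C5 becoming a carbene carbon. The forecaster reasoned that the barrier would hang on how well the group on C5 would tolerate that carbon. It expected the 3-methoxyphenyl ring to behave almost like phenyl. The forecaster reasoned that the methoxy group could not conjugate with C5 from its meta place. The oxazol-2-yl ring was expected to act as a good acceptor. The forecaster thought this push-pull arrangement with the siloxy oxygen would stabilise the transition state and the carbene. It expected the ring nitrogen to ease the shift through a weak contact with silicon. The forecaster concluded that the oxazol-2-yl member would have the lower barrier, and it guessed a size for the gap.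

Energies are given in electronic energy at ωB97M-V/def2-TZVP//B3LYP-D3(BJ)/def2-SVP in the gas phase, unless something else is named, and a barrier is counted from the reactant at its lowest located minimum. On the order of the two members, the blind forecast that the oxazol-2-yl member would have the lower barrier does not hold: the barrier in electronic energy above the reactant at its lowest located minimum at ωB97M-V/def2-TZVP//B3LYP-D3(BJ)/def2-SVP in the gas phase for the 3-methoxyphenyl member, 29.5 kcal/mol, is lower than that for the oxazol-2-yl member, 33.5 kcal/mol. The blind forecast of 3.0 kcal/mol for the gap by which the oxazol-2-yl member would lie below the other, both barriers taken in electronic energy above the reactant at its lowest located minimum at ωB97M-V/def2-TZVP//B3LYP-D3(BJ)/def2-SVP in the gas phase, came out 7.0 kcal/mol too large. For the swap of one ring for the other, the calculation finds that the barrier in electronic energy above the reactant at its lowest located minimum at ωB97M-V/def2-TZVP//B3LYP-D3(BJ)/def2-SVP in the gas phase of the 3-methoxyphenyl member lies 4.0 kcal/mol below that of the oxazol-2-yl member.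

What differs at the two transition states? Charges are IAO charges and bond orders are Wiberg bond orders in the IAO basis, at B3LYP-D3(BJ)/def2-SVP. The varied group stands on C5. The bond to look at next is Si7-C5, the one that breaks. Here the share of its change in bond order that Si7-C5 has made at the transition state of the 3-methoxyphenyl member, 54%, is larger than that at the transition state of the oxazol-2-yl member, 43%. The silyl group meets O9 in the new bond Si7-O9. For that bond, the share of its change in bond order that Si7-O9 has made at the transition state of the 3-methoxyphenyl member, 67%, is larger than that at the transition state of the oxazol-2-yl member, 55%.

Where on the path does each saddle point stand? The transition state of the oxazol-2-yl member is central, and the transition state of the 3-methoxyphenyl member is late.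

How is the charge shared out at that point? At O9, the atom that takes up silicon, the charge on O9 at the transition state of the oxazol-2-yl member, -0.44 e, is more positive than that at the transition state of the 3-methoxyphenyl member, -0.48 e. On the remaining reacting atoms, the two members are about the same in the charge on Si7 and the charge on C5, all at the transition state.

Where does each step end? The reaction energy in electronic energy between the separate, relaxed molecules of the two sides at ωB97M-V/def2-TZVP//B3LYP-D3(BJ)/def2-SVP in the gas phase for the oxazol-2-yl member, 28.7 kcal/mol, is higher than that for the 3-methoxyphenyl member, 27.6 kcal/mol.

Does the progress of Si7-C5 at the transition state go along with the barrier here?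

In this pair the lower barrier in electronic energy above the reactant at its lowest located minimum at ωB97M-V/def2-TZVP//B3LYP-D3(BJ)/def2-SVP in the gas phase goes with the larger share of its change in bond order that Si7-C5 has made at the transition state.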